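Student: What happens, bond by bond, in `Cl[C:13]1=[CH:7][CH2:11][CH2:6][CH:2]=[CH:5]1.CN1C(=O)[CH:1]=[CH:12]C1=O>>Cl[c:13]1[cH:7][cH:11][cH:6][cH:2][cH:5]1.CN1C(=O)[CH2:1][CH2:12]C1=O`?

Tutor: Take the bonds that have to be made and broken, and read them off the labels. H11-C1 and H6-C12 form, and H11-C11 and C6-H6 break. The step drawn here, read from left to right, is a transfer of two hydrogens from a dihydroarene to an alkene, drawn as one step. Partner A is `Cl[C:13]1=[CH:7][CH2:11][CH2:6][CH:2]=[CH:5]1`, which bears C2, H11, C5, C6, C7, H6, C11 and C13, and partner B is `CN1C(=O)[CH:1]=[CH:12]C1=O`, which bears C1 and C12.

Now look at what sits around those atoms. Partner A is a six-membered ring with two drawn double bonds, C13-C7 and C2-C5, and with chlorine on C13. C11 and C6 are bonded to each other, and each carries one of the travelling hydrogens as well as a second hydrogen. C11 is joined to C7, and C6 is joined to C2, so the two departing hydrogens stand on neighbouring ring carbons. The chlorine stands on neither of those carbons. Partner B is a five-membered ring whose nitrogen bears a methyl group. C1 and C12 are joined by the drawn double bond, and each is bonded to a carbonyl carbon. C1-C12 drops to a single bond on the product side.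

That leaves three things open. Do the two hydrogens cross in one event or in separate ones? What does the saddle point look like? And which partner gives up electrons on the way?

On the sequence of events, the path runs in one stage. Along the path H11-C1 and H6-C12 change together, and along the path H11-C11 and C6-H6 change together.

Now stand at the saddle point. The optimised structure has 1.46 Å for H11-C1 and 1.50 Å for H6-C12 and 1.30 Å for H11-C11 and 1.29 Å for C6-H6 at the transition state. For the two bonds that break, the starting values are an H11-C11 distance of 1.10 Å at the reactant end of the path and a C6-H6 distance of 1.11 Å. The charges are IAO charges and the bond orders are of Wiberg's kind, in the IAO basis, at B3LYP-D3(BJ)/def2-SVP. On that footing, on average the four forming and breaking bonds stand at 40% of their change in bond order at the transition state, and the saddle point is early. Bond by bond, at the transition state, H11-C1 and H6-C12 are about equally far along, and H11-C11 and C6-H6 are about equally far along at the transition state. The step carries a synchronicity of 0.97 at the transition state.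

Turn to the electrons. Two gaps between the frontier orbitals come into question, and the gap from the HOMO of partner B to the LUMO of partner A at B3LYP-D3(BJ)/def2-SVP, 6.5 eV, is larger than the gap from the HOMO of partner A to the LUMO of partner B at B3LYP-D3(BJ)/def2-SVP, 3.3 eV. Partner A has given up 0.22 e of charge at the transition state, and partner B has taken up 0.22 e of charge at the transition state.

How high is the climb, then? Unless something else is named, an energy here is an electronic energy at B3LYP-D3(BJ)/def2-TZVP on geometries from B3LYP-D3(BJ)/def2-SVP in the gas phase, and a barrier is counted from the separated molecules. In the calculation, the barrier in electronic energy above the separated molecules in the gas phase, always with the saddle point and the minima on both sides as optimised at B3LYP-D3(BJ)/def2-SVP, comes to 14.5 kcal/mol at B3LYP-D3(BJ)/def2-SVP, 25.5 kcal/mol at M06-2X/def2-TZVP, 26.6 kcal/mol at ωB97M-V/def2-TZVP, 24.1 kcal/mol at ωB97X-D/def2-TZVP and 19.7 kcal/mol at B3LYP-D3(BJ)/def2-TZVP.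

Where does the step end? The computed step closes with a reaction energy in electronic energy between the separate, relaxed molecules of the two sides at B3LYP-D3(BJ)/def2-TZVP//B3LYP-D3(BJ)/def2-SVP in the gas phase that comes to -41.9 kcal/mol.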